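What can be read off the drawings before any energy is asked for? In `C[C:5](C)=[N+:7]=[N-:3]` the carbon C5 bears two methyl groups and is joined to N7, which carries the terminal nitrogen N3. In `C/[CH:8]=[CH:4]/CO` the alkene carbon C8 bears a methyl group and C4 a hydroxymethyl group. On the way to `C[C:5]1(C)[N:7]=[N:3][C@@H:4](CO)[C@@H:8]1C` the bond C5-C8 forms and the bond N3-C4 forms, and C8-C4 and C5-N7 each drop to a single bond. The drawn product holds a five-membered ring.

How high should the climb be? The forecaster reasoned that neither alkene substituent would help the addition. It reasoned that the two methyl groups on the diazo carbon would get in the way of the approach, and it expected a barrier above that of the unsubstituted parent pair. For the reaction energy the forecaster argued that trading pi bonds of a high-energy diazo compound for two sigma bonds should release much energy. It thought that eclipsing of neighbouring methyl groups and the lost alkene substitution would take some of it back.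

A barrier means nothing until its convention is fixed: barriers are counted from the separated molecules; unless something else is named they are given in electronic energy, in the gas phase, at ωB97M-V/def2-TZVP//B3LYP-D3(BJ)/def2-SVP. For this saddle point the calculation gives a barrier of 13.5 kcal/mol in electronic energy above the separated molecules at ωB97M-V/def2-TZVP//B3LYP-D3(BJ)/def2-SVP in the gas phase. As to that height, the blind forecast of 20.0 kcal/mol for the barrier in electronic energy above the separated molecules at ωB97M-V/def2-TZVP//B3LYP-D3(BJ)/def2-SVP in the gas phase came out 6.5 kcal/mol too high. The blind forecast of -36.0 kcal/mol for the reaction energy in electronic energy between the separate, relaxed molecules of the two sides at ωB97M-V/def2-TZVP//B3LYP-D3(BJ)/def2-SVP in the gas phase came out 9.1 kcal/mol too high.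

What has to be known next is the kind of energy. Zero-point energy is the vibrational energy that a molecule keeps even in its lowest vibrational state. With it included one finds a barrier of 15.1 kcal/mol in electronic energy with zero-point energy above the separated molecules at ωB97M-V/def2-TZVP//B3LYP-D3(BJ)/def2-SVP in the gas phase. The enthalpy comes next: going from electronic energy to enthalpy at B3LYP-D3(BJ)/def2-SVP in the gas phase moves the barrier, counted from the separated molecules, by 0.7 kcal/mol, which counts as about the same. Then the free energy, where going from electronic energy to free energy (harmonic, 1 atm) at B3LYP-D3(BJ)/def2-SVP in the gas phase raises the barrier, counted from the separated molecules, by 14.8 kcal/mol. How are the low modes handled? Treated otherwise, they leave a barrier of 28.6 kcal/mol in free energy (low modes after Grimme, 1 atm) above the separated molecules at ωB97M-V/def2-TZVP//B3LYP-D3(BJ)/def2-SVP in the gas phase. And which standard state is meant? The other choice yields a barrier of 26.3 kcal/mol in free energy (harmonic, 1 M) above the separated molecules at ωB97M-V/def2-TZVP//B3LYP-D3(BJ)/def2-SVP in the gas phase.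

What remains to ask is what other levels make of the same structures: on the geometries optimised at B3LYP-D3(BJ)/def2-SVP, the saddle point's and those of the minima on both sides, the barrier in electronic energy above the separated molecules in the gas phase comes to 9.8 kcal/mol at B3LYP-D3(BJ)/def2-SVP, 9.7 kcal/mol at PBE0-D3(BJ)/def2-SVP, 13.0 kcal/mol at ωB97X-D/def2-SVP and 13.5 kcal/mol at ωB97M-V/def2-TZVP. Against the geometry's own level, going from B3LYP-D3(BJ)/def2-SVP to PBE0-D3(BJ)/def2-SVP//B3LYP-D3(BJ)/def2-SVP, in electronic energy in the gas phase, moves the barrier, counted from the separated molecules, by 0.1 kcal/mol, which counts as about the same. For the third functional, going from B3LYP-D3(BJ)/def2-SVP to ωB97X-D/def2-SVP//B3LYP-D3(BJ)/def2-SVP, in electronic energy in the gas phase, raises the barrier, counted from the separated molecules, by 3.2 kcal/mol.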